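In `F[C:6]1=[CH:13][CH2:9][CH2:10][CH:5]=[CH:3]1.[CH:4]#[CH:11]>>F[c:6]1[cH:13][cH:9][cH:10][cH:5][cH:3]1.[CH2:4]=[CH2:11]`, the ring carbons C9 and C10 are adjacent methylene groups, and the fluorine stands on C6, one atom beyond C13, the ring neighbour of C9. As drawn, from left to right, this step is a transfer of two hydrogens from a cyclohexadiene to an alkyne, drawn as one step. On the left stand a fluorocyclohexadiene, with ring double bonds C6-C13 and C5-C3, and ethyne, with its triple bond C4-C11. On the right stand fluorobenzene and ethene. On the product side, H9-C4 and H10-C11 are new bonds, and H9-C9 and C10-H10 are gone. Each of C9 and C10 carries a second hydrogen beside the one that leaves, and C5 is the ring neighbour of C10. Each of C4 and C11 carries one hydrogen in ethyne and receives a second in ethene. The triple bond C4-C11 becomes a double bond, and C9-C10, a single bond on the left, becomes a ring bond of fluorobenzene. The comparison is of electronic energies in the gas phase; each reaction energy is taken between the separate, relaxed molecules of the two sides; one set of geometries, optimised at B3LYP-D3(BJ)/def2-SVP, serves both levels. From M06-2X/def2-TZVP to ωB97M-V/def2-TZVP this step's reaction energy goes from -50.4 kcal/mol to -50.7 kcal/mol: a shift of -0.3 kcal/mol. For this class (46 counted steps), the median shift is -0.8 kcal/mol, with eight of ten between -1.2 kcal/mol and -0.2 kcal/mol; this step is among those counted and lies inside that span. Given a further step of the class, take 0.8 kcal/mol off the value at M06-2X/def2-TZVP, and the result estimates that step's reaction energy at ωB97M-V/def2-TZVP; 0.6 kcal/mol is the margin, that span's farthest reach from its median; it is the shift's spread that the margin measures: how near either level comes to the true value is another matter; the margin, 0.6 kcal/mol, is more than half of the median's 0.8 kcal/mol: the rule tells which way the reaction energy shifts rather than by how much. Worked on this step, -50.4 kcal/mol less 0.8 kcal/mol makes -51.2 kcal/mol; the value computed at ωB97M-V/def2-TZVP is -50.7 kcal/mol; the difference, 0.5 kcal/mol, is inside the margin; the rule aside, only 0.3 kcal/mol separates the value at M06-2X/def2-TZVP from the value at ωB97M-V/def2-TZVP: the estimate lies further off than that.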